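You see exactly what the forecaster saw: `c1([c:8]([O-:3])c2nc(-n3nc(C)cc3C)ccc2c(Cl)c1)Cl.[CH3:4][Cl:6]>>c1cc2c(Cl)cc([c:8](c2nc1-n1nc(cc1C)C)[O:3][CH3:4])Cl.[Cl-:6]`.

In kind, the step is a displacement of halide from an alkyl halide by an aryloxide.

What comes to mind first? The forecaster reasoned that O3 should be a much poorer nucleophile than a small oxygen anion. Its charge was thought to spread into the ring system, and the forecaster argued that the ring chlorines and the quinoline core should stabilise it further. It expected the nitrogen lone pair beside O3 to add some repulsion.

What should that do to the barrier? The forecaster expected the transition state to lie above the separated species in electronic energy, despite the attraction between ion and dipole. It reasoned that joining two species into one should add a further cost in free energy.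

And the geometry? A stabilised, weakly basic anion should offer less driving force than a localised oxygen anion. The forecaster concluded that the transition state should be somewhat late. It expected the leaving group to be well advanced and O3-C4 to stay longer than the final ether bond.

Before the numbers, read the labels once more. O3 carries the negative charge and is bonded to C8, C4 is the methyl carbon, and Cl6 is bonded to C4. On the right, O3-C4 is a new bond, C4-Cl6 is lost and chloride stands alone.

The geometries and energies are those of a neural network potential named OrbMol v2.

Gas-phase free energy (low modes treated after Grimme, 1 atm and 298 K) is meant, counted from the isolated molecules, unless said otherwise.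

How high is the climb? The calculation arrives at a barrier that comes to 22.4 kcal/mol. The path was traced from one starting conformer.

The blind forecast of 20.0 kcal/mol for the barrier proved 2.4 kcal/mol too low.

For the overall balance you get an 11.0 kcal/mol reaction energy between the separated, relaxed molecules of the two sides.

Now the bonds themselves. GFN2-xTB provided charges and Wiberg bond orders. The calculation assigns a bond order of 0.50 for C4-Cl6 in the transition structure, a bond order of 0.35 for O3-C4 and a bond order of 1.35 for C8-O3.

And the carbon-chlorine distance? You read C4-Cl6 measuring 1.80 Å at the path's reactant end and C4-Cl6 measuring 2.28 Å in the transition state.

The forecast of 2.22 Å for C4-Cl6 turned out 0.06 Å too short.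

What of the new bond to oxygen? The optimised structures have an O3-C4 distance of 1.44 Å at the product end and O3-C4 measuring 1.97 Å at the saddle point.

The guess of 1.93 Å for O3-C4 lay 0.04 Å too short. The potential approximates ωB97M-V in def2-TZVPD. In a polar solvent, which stabilises the halide ion, such an alkylation as a rule runs downhill; the uphill reaction energy holds for the gas phase.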